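The question: for the step `C[C:8]1=[C:1](C=O)[C@:7]2(F)[C:9](=O)[O:3][C@H:11]1[CH:4]=[CH:5]2>>O=[C:9]=[O:3].C[c:8]1[cH:11][cH:4][cH:5][c:7](F)[c:1]1C=O`, which bonds break, where does the transition state lie, and how high is the barrier?

In the reactant, C7 carries the fluorine and is bonded to C1, C5 and the carbonyl carbon C9. C1 carries the aldehyde group, and C8 carries the methyl group, with a double bond drawn between C1 and C8. C11 bears one hydrogen and is bonded to O3, C4 and C8, while C4 is double-bonded to C5. The atoms C9 and O3 make up the ester bridge across the six-membered carbon ring. Comparing the two sides of the reaction, two bonds break: C7-C9 and C11-O3. The bridge leaves as carbon dioxide, and the six carbons C1, C4, C5, C7, C8 and C11 stay behind as a benzene ring that still carries the methyl group, the aldehyde group and the fluorine. The step drawn here, read from left to right, is a retro-Diels-Alder loss of carbon dioxide from the bicyclic adduct of a 2-pyrone and an alkyne.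

The forecaster reasoned that the gain from the new benzene ring and the small gas would carry the loss through a single transition state in one stage. It reasoned that C11-O3 would change before C7-C9 because the carbon-oxygen bond was the weaker and the more polar of the two. It argued that positive character on C11 would spread over the neighbouring double bonds, while carbanion character at C7 would be disfavoured by the fluorine lone pairs. The forecaster judged that the transition state would be central because the need to begin breaking two bonds at once should keep it from being very early. The forecaster also reasoned that the same gain should hold the barrier down.

What follows is electronic energy at B3LYP-D3(BJ)/def2-SVP in the gas phase wherever nothing else is named, with each barrier counted from the minimum at the reactant end of the path. Bond orders are Wiberg bond orders in the IAO basis.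

Where does the transition state lie? The transition state lies at 35% of the stretch of the path in which the bonds change. For the two bonds C7-C9 and C11-O3 at that point, at 35% of the stretch of the path in which the bonds change the electronic energy at B3LYP-D3(BJ)/def2-SVP in the gas phase is 15.7 kcal/mol above the minimum at the reactant end of the path, with C7-C9 at 1.77 Å (bond order 0.60), C11-O3 at 1.90 Å (0.46). Its place on the path: the blind forecast that the transition state would be central does not hold: judged by how far the bond changes have come, the transition state is early.

Do the two breaking bonds change together or one after the other? C11-O3 is further along than C7-C9 at the transition state. C11-O3 is half changed at 36% of the stretch of the path in which the bonds change; C7-C9 is half changed at 49% of that stretch. The blind forecast that C11-O3 would change before C7-C9 along the path has the numbers leaning in its favour: they put C11-O3 ahead, though not by enough on every measure for a firm call.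

As for the shape of the profile, the forecast that the path would run in one stage holds: the path has a single stage.

How high is the barrier? The calculation puts the climb at a barrier of 20.5 kcal/mol in electronic energy above the minimum at the reactant end of the path at ωB97M-V/def2-TZVP//B3LYP-D3(BJ)/def2-SVP in the gas phase. On the path itself the climb is a barrier of 15.7 kcal/mol in electronic energy above the minimum at the reactant end of the path at B3LYP-D3(BJ)/def2-SVP in the gas phase. The blind forecast of 27.0 kcal/mol for the barrier in electronic energy above the minimum at the reactant end of the path at B3LYP-D3(BJ)/def2-SVP in the gas phase came out 11.3 kcal/mol too high.

Then, for C7-C9 and C11-O3 once more, at 97% of the stretch of the path in which the bonds change the electronic energy at B3LYP-D3(BJ)/def2-SVP in the gas phase is 23.5 kcal/mol below the minimum at the reactant end of the path, with C7-C9 at 2.35 Å (bond order 0.07), C11-O3 at 2.32 Å (0.03). The point at 97% of that stretch is not the path's end: its energy stands 31.0 kcal/mol above the minimum at the product end of the path. The step has a -54.5 kcal/mol reaction energy in electronic energy between the minima at the two ends of the path at B3LYP-D3(BJ)/def2-SVP in the gas phase.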